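What sits on the reacting atoms? In the step as drawn, `CCC(=O)[N-:8][N+:6](C)=[CH2:4].CC[C:9]#[CH:1]>>CCC(=O)[N:8]1[N:6](C)[CH2:4][C:9](CC)=[CH:1]1`, the anionic N8 carries an acyl group, and the cationic N6 carries a methyl group and is double-bonded to the methylene end C4. The alkyne carbon C9 carries an ethyl group, and C1 carries only hydrogen. As drawn, from left to right, this step is a 1,3-dipolar cycloaddition of an azomethine imine to an alkyne. Which bonds have to change? C4-C9 forms, N8-C1 forms, and C4-N6 drops to a single bond. The triple bond between C9 and C1 is drawn as a double bond on the right. The product holds a five-membered ring.

What could be guessed from this alone? The forecaster reasoned that the acyl group would delocalize the negative charge onto the carbonyl oxygen. The dipole should then be somewhat less eager than a plain alkyl-substituted one. The forecaster judged that neither partner would offer a strong electronic push. The barrier should be set mainly by the distortion needed to bend the ends of the dipole and the alkyne toward each other. The ethyl group on C9 should count only slightly. The reaction energy should be negative. The forecaster reasoned that two sigma bonds would replace pi bonding and that the charge separation of the dipole would be quenched. The acyl stabilization should trim the energy released somewhat.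

So how high is the barrier, and in what sense of the word? The level is ωB97M-V/def2-TZVP//B3LYP-D3(BJ)/def2-SVP in the gas phase, the energies are given in electronic energy and a barrier is counted from the separated molecules, unless something else is named. The calculation gives a barrier of 14.7 kcal/mol in electronic energy above the separated molecules at ωB97M-V/def2-TZVP//B3LYP-D3(BJ)/def2-SVP in the gas phase. The blind forecast of 19.0 kcal/mol for the barrier in electronic energy above the separated molecules at ωB97M-V/def2-TZVP//B3LYP-D3(BJ)/def2-SVP in the gas phase turned out 4.3 kcal/mol too high.

Is that bare figure the one to quote? Counting the zero point yields a barrier of 15.8 kcal/mol in electronic energy with zero-point energy above the separated molecules at ωB97M-V/def2-TZVP//B3LYP-D3(BJ)/def2-SVP in the gas phase. Enthalpy brings a barrier of 15.4 kcal/mol in enthalpy above the separated molecules at ωB97M-V/def2-TZVP//B3LYP-D3(BJ)/def2-SVP in the gas phase. Free energy comes with a barrier of 28.6 kcal/mol in free energy (harmonic, 1 atm) above the separated molecules at ωB97M-V/def2-TZVP//B3LYP-D3(BJ)/def2-SVP in the gas phase. The standard state names the concentration or pressure at which every species is taken to stand when a free energy is quoted. Another treatment of the low modes and another standard state leave a barrier of 27.0 kcal/mol in free energy (low modes after Grimme, 1 M) above the separated molecules at ωB97M-V/def2-TZVP//B3LYP-D3(BJ)/def2-SVP in the gas phase.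

What happens if the method changes and the structures stay? Keeping the structures of the saddle point and of the minima on both sides as B3LYP-D3(BJ)/def2-SVP gave them, the barrier in electronic energy above the separated molecules in the gas phase is 9.8 kcal/mol at B3LYP-D3(BJ)/def2-SVP, 12.4 kcal/mol at M06-2X/6-31G(d), 11.5 kcal/mol at PBE0-D3(BJ)/def2-TZVP, 15.5 kcal/mol at ωB97X-D/def2-TZVP and 14.7 kcal/mol at ωB97M-V/def2-TZVP.

And what does a surrounding continuum change? For one solvent, at B3LYP-D3(BJ)/def2-SVP, in electronic energy, the SMD (solvation model based on density) continuum model of toluene in place of the gas phase moves the barrier, counted from the separated molecules, by 0.9 kcal/mol: the two values count as about the same. For the second solvent, at B3LYP-D3(BJ)/def2-SVP, in electronic energy, the SMD (solvation model based on density) continuum model of acetonitrile in place of the gas phase raises the barrier, counted from the separated molecules, by 1.8 kcal/mol.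

Where does the step lead? The path closes on a -59.0 kcal/mol reaction energy in electronic energy between the minima at the two ends of the path at ωB97M-V/def2-TZVP//B3LYP-D3(BJ)/def2-SVP in the gas phase. There is also a -62.9 kcal/mol reaction energy in electronic energy between the separate, relaxed molecules of the two sides at ωB97M-V/def2-TZVP//B3LYP-D3(BJ)/def2-SVP in the gas phase. The blind forecast of -42.0 kcal/mol for the reaction energy in electronic energy between the separate, relaxed molecules of the two sides at ωB97M-V/def2-TZVP//B3LYP-D3(BJ)/def2-SVP in the gas phase turned out 20.9 kcal/mol too high.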